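The bonds at stake in `CC(=O)N(C)[CH:10]=[CH2:1].FC(F)(F)[C:6](=[O:9])[O:5][OH:8]>>CC(=O)N(C)[C@@H:10]1[CH2:1][O:8]1.FC(F)(F)[C:6]([OH:9])=[O:5]` are C1-O8, C10-O8 and H8-O9, which form, and O8-H8 and O8-O5, which break. In the peroxy acid `[O:9]=[C:6]([O:5][OH:8])C(F)(F)F`, O8 is the oxygen that ends up bound to both C1 and C10, closing a ring, and H8 ends up on O9. In the same step, C1-C10 drops to a single bond, O5-C6 rises to a double bond and C6-O9 drops to a single bond.

The peroxy acid is common to both reactions. Only the group on C10 differs: an acetyl(methyl)amino group in `[CH2:1]=[CH:10]N(C)C(C)=O` and a 4-cyanophenyl group in `[CH2:1]=[CH:10]c1ccc(C#N)cc1`. It sits directly on C10, an atom that forms a new bond to O8, while C1 is the methylene end of the same double bond and carries hydrogens alone. How high is the barrier with each group? How far has each new carbon-oxygen bond come at each transition state, and which of the two has come further? What charge sits on C1 and on C10 there?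

Unless something else is named, an energy here is an electronic energy at ωB97M-V/def2-TZVP on geometries from B3LYP-D3(BJ)/def2-SVP in the gas phase and a barrier is counted from the separated molecules. With the two groups in place, the calculation finds that going from the 4-cyanophenyl member to the acetyl(methyl)amino member lowers the barrier in electronic energy above the separated molecules at ωB97M-V/def2-TZVP//B3LYP-D3(BJ)/def2-SVP in the gas phase by 5.5 kcal/mol, from 19.5 kcal/mol to 14.0 kcal/mol.

For the transition states, by bond order is meant the Wiberg bond order in the IAO basis, by charge the IAO charge, at B3LYP-D3(BJ)/def2-SVP. On the path from reactants to products, the transition state is early in both members. The group stands on C10. The bond to ask about next is C10-O8. At the two saddle points, the share of its change in bond order that C10-O8 has made at the transition state of the 4-cyanophenyl member, 19%, is larger than that at the transition state of the acetyl(methyl)amino member, 13%. The other new carbon-oxygen bond is C1-O8, at the methylene end. There, the share of its change in bond order that C1-O8 has made at the transition state of the acetyl(methyl)amino member, 30%, is smaller than that at the transition state of the 4-cyanophenyl member, 37%. Inside each structure the two new bonds can be compared directly: C1-O8 is further along than C10-O8 at the transition state of the acetyl(methyl)amino member, and at the transition state of the 4-cyanophenyl member, C1-O8 is further along than C10-O8. Of the bonds at O8, O8-O5 is one that breaks: at the transition state of the acetyl(methyl)amino member, O8-O5 is further along than C10-O8, and at the transition state of the 4-cyanophenyl member, C10-O8 is less advanced than O8-O5. H8 passes from O8 to O9, and at the transition state of the acetyl(methyl)amino member, H8-O9 and O8-H8 are about equally far along, while at the transition state of the 4-cyanophenyl member, H8-O9 and O8-H8 are about equally far along. For the atoms and bonds of the peroxy acid, the two members are about the same in the share of its change in bond order that H8-O9 has made, the share of its change in bond order that O8-H8 has made, the share of its change in bond order that O8-O5 has made, the charge on O8, the charge on H8, the charge on O5 and the charge on O9, all at the transition state.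

As for the overall change, in the calculation the reaction energy in electronic energy between the separate, relaxed molecules of the two sides at ωB97M-V/def2-TZVP//B3LYP-D3(BJ)/def2-SVP in the gas phase for the 4-cyanophenyl member, -52.0 kcal/mol, is lower than that for the acetyl(methyl)amino member, -49.2 kcal/mol.

The charges on the two carbons of the former double bond remain. At C10, the charge on C10 at the transition state of the 4-cyanophenyl member, -0.07 e, is more negative than that at the transition state of the acetyl(methyl)amino member, 0.03 e. At C1, the charge on C1 at the transition state of the 4-cyanophenyl member, -0.18 e, is more positive than that at the transition state of the acetyl(methyl)amino member, -0.28 e. Does the charge on C1 go along with the barrier in this pair?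

In this pair the lower barrier in electronic energy above the separated molecules at ωB97M-V/def2-TZVP//B3LYP-D3(BJ)/def2-SVP in the gas phase goes with the more negative charge on C1 at the transition state.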